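`C#[C:5][O:3][CH:9](N)[O:7]C`

An amino group, a hydrogen and two oxygen atoms, O3 and O7, sit on C9 in the step `C#[C:5][O:3][CH:9](N)[O:7]C>>N[CH:9]=[O:3].C#[C:5][O:7]C`. Steps of two public data sets, computed anew, with the same pattern of forming, breaking and order-changing bonds between the same elements make up its class.

What does each oxygen carry beyond C9? O3 links C9 to C5, the inner carbon of an ethynyl group whose far end bears a hydrogen. O7 links C9 to a methyl group. The reactant is an open chain with both oxygens on one carbon, and it holds no ring as drawn.

Which atoms react? There are four: C5, O3, C9 and O7. The amino group, the hydrogen on C9, the methyl group and the carbon-carbon triple bond stand unchanged on both sides of the drawn reaction. No atom carries a formal charge on either side.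

Which bonds change? Two bonds break: O3-C5 and C9-O7. One bond forms: O7-C5. C9-O3 rises to a double bond.

What shape do the reacting atoms take at the saddle point? There C5, O3, C9 and O7 form a ring of four atoms.

What comes out of the step? One molecule gives two. Formamide, `N[CH:9]=[O:3]`, has the new double bond between C9 and O3, and C9 now bears that oxygen, the amino group and its hydrogen. Methoxyethyne, `C#[C:5][O:7]C`, has the new bond between O7 and C5, and C5 now bears the methoxy group in place of O3.

Both barriers are electronic energies in the gas phase, counted from the minimum at the reactant end of the path, on geometries from B3LYP-D3(BJ)/def2-SVP. The barrier of this step: 59.8 kcal/mol at M06-2X/def2-TZVP; 55.9 kcal/mol at ωB97M-V/def2-TZVP; the move, -3.9 kcal/mol. Of its class 112 steps are computed alike: for them that move has a median of -3.6 kcal/mol, and eight of ten lie between -5.0 kcal/mol and -2.8 kcal/mol: this step lies inside that span. Add the class's median to a barrier at M06-2X/def2-TZVP: in eight of ten or more of these steps the sum lay within 1.4 kcal/mol of the barrier at ωB97M-V/def2-TZVP; on a next step of the class allow for as much. For this step the sum is 56.2 kcal/mol and the barrier at ωB97M-V/def2-TZVP 55.9 kcal/mol: 0.3 kcal/mol apart, within the allowance; with nothing added the two barriers lie 3.9 kcal/mol apart; this step is one of the 112 steps counted.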